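Look at what stands on and next to the reacting atoms in `F[C:1](=[CH2:7])[CH:3]=[O:6].C1CO[CH:2]=[CH:4]C1>>F[C:1]1=[CH:3][O:6][C@H:4]2CCCO[C@H:2]2[CH2:7]1`. As drawn, from left to right, this step is a hetero-Diels-Alder reaction of a heterodiene with an alkene. The heterodiene is `F[C:1](=[CH2:7])[CH:3]=[O:6]`: C7, C1, C3 and O6 make a chain of alternating double and single bonds, with C7 as a methylene end and O6 as the oxygen of an aldehyde group. Fluorine sits on C1, the inner carbon that also carries the aldehyde group. The alkene is `C1CO[CH:2]=[CH:4]C1`, a six-membered ring holding one oxygen and one carbon-carbon double bond, C2-C4. The ring oxygen is attached directly to C2, while C4 carries a methylene group of the ring. The product side is a single molecule, `F[C:1]1=[CH:3][O:6][C@H:4]2CCCO[C@H:2]2[CH2:7]1`, with two six-membered rings that share C2-C4. Two bonds form: C7-C2 joins the methylene end of the heterodiene to the alkene, and O6-C4 joins the aldehyde oxygen to the other alkene carbon. C7-C1 drops to a single bond. C3-O6 drops to a single bond. C2-C4 drops to a single bond. C1-C3 rises to a double bond. No atom is lost from either molecule. C4 now carries O6, and C2 and C4 are both drawn as stereocentres with a defined configuration. Energies, geometries and harmonic frequencies alike come from B3LYP-D3(BJ)/def2-SVP, gas phase; in this class two molecules become one; the two reaction energies told here are taken between the separate, relaxed molecules of the two sides, as the product side's energy less the reactant side's. A correction of +5.3 kcal/mol leads from this step's reaction energy of -26.3 kcal/mol in electronic energy to -21.0 kcal/mol with zero-point energy. Every vibration keeps some energy even at absolute zero, its zero-point energy; where two molecules join, part of their translation and rotation turns into new vibrations, which add to the product side's zero-point energy. Taking every class together, over 22,029 computed steps in which two molecules become one, none larger than 28 non-hydrogen atoms, around a median of +4.5 kcal/mol, four in five of the corrections lie from +3.4 kcal/mol to +5.6 kcal/mol; where no class is known, add 4.5 kcal/mol to the electronic reaction energy and keep a margin of 1.1 kcal/mol. That margin comes from the classes counted, most of them cycloadditions, and holds less often outside them. In this class by itself 174 steps are counted: a median correction of +5.3 kcal/mol, with four in five from +4.9 kcal/mol to +6.0 kcal/mol; the step told here stands inside that range. Knowing the class sharpens the estimate: add 5.3 kcal/mol to the electronic reaction energy of a further step to reach the one with zero-point energy, margin 0.7 kcal/mol (how far that range reaches from its median); both margins are on the correction between the two kinds of energy, neither on the level's own error. For this step the coarser estimate is -21.8 kcal/mol, the computed value -21.0 kcal/mol: 0.8 kcal/mol away, inside the coarser rule's margin of 1.1 kcal/mol. With the class's median, -26.3 kcal/mol plus 5.3 kcal/mol, the estimate for this step, -21.0 kcal/mol, meets the computed value to the tenth; on this step the class's rule is the closer of the two.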